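The two paths in this case share their starting structures, their bond changes and the ring they build. Each begins from the diene `C/[CH:4]=[CH:5]/[CH:9]=[CH:8]/C` and the thioketone `CC[C:6](C)=[S:1]`. The reaction, written here for the endo path, is `C/[CH:4]=[CH:5]/[CH:9]=[CH:8]/C.CC[C:6](C)=[S:1]>>CC[C@:6]1(C)[C@H:4](C)[CH:5]=[CH:9][C@H:8](C)[S:1]1`.

The diene is a chain of four carbons, C4, C5, C9 and C8, with a methyl group on each end carbon, C4 and C8. Both of its double bonds are drawn trans. In the partner, C6 carries a methyl group, an ethyl group and the double bond to S1.

Two bonds form on either path: C4-C6 and C8-S1. Each end of the diene thus meets one end of the partner's double bond, and the pairing of the atoms is identical on endo and on exo. Other bonds change as well. C4-C5 drops to a single bond, C9-C8 drops to a single bond, C6-S1 drops to a single bond, and C5-C9 rises to a double bond. The product is a ring of six atoms, S1, C6, C4, C5, C9 and C8, with a double bond between C5 and C9. Every atom of the two starting molecules stands in that ring or on its substituents. C4, C6 and C8 each carry four different groups in the product.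

Where, then, do the paths part? Bond for bond they are alike, and they go by different names. The endo path ends in `CC[C@@:6]1(C)[S:1][C@@H:8](C)[CH:9]=[CH:5][C@H:4]1C`, the exo path in `CC[C@@:6]1(C)[S:1][C@H:8](C)[CH:9]=[CH:5][C@@H:4]1C`. As drawn, these two products differ in the arrangement at C4 and at C8, the two ring carbons bearing a methyl group and a hydrogen, and C6 is drawn alike in both. At each transition state the reacting atoms form a ring of six atoms, and the names endo and exo refer to the ethyl group on C6.

Three questions remain open. How high does each barrier stand above the common starting point? How far have the two new bonds come at each transition state? And how do the two products compare in energy?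

The energies come next. What follows is electronic energy at ωB97M-V/def2-TZVP on geometries from B3LYP-D3(BJ)/def2-SVP in the gas phase, with each barrier counted from the separated molecules, wherever nothing else is named. Following each path up to its saddle point, the calculation reports that the barrier in electronic energy above the separated molecules at ωB97M-V/def2-TZVP//B3LYP-D3(BJ)/def2-SVP in the gas phase on the endo path, 13.9 kcal/mol, and that on the exo path, 13.9 kcal/mol, are about the same. As a difference, the barrier in electronic energy above the separated molecules at ωB97M-V/def2-TZVP//B3LYP-D3(BJ)/def2-SVP in the gas phase of the exo path and that of the endo path lie 0.0 kcal/mol apart, which counts as about the same. On the choice between endo and exo, the exo path and the endo path lie too close to name a winner.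

The saddle points themselves are the next matter, and with them the progress of the new bonds. Bond orders are Wiberg bond orders in the IAO basis, at B3LYP-D3(BJ)/def2-SVP. The bonds to compare across the pair are C4-C6 and C8-S1. Set side by side, the two paths are about the same in the C4-C6 distance, the C8-S1 distance, the share of its change in bond order that C4-C6 has made and the share of its change in bond order that C8-S1 has made, all at the transition state. As for the place of each saddle point along its path, the transition state is early in both paths.

The third question concerns the ends of the paths, the two products with their different arrangements at C4 and C8. The reaction energy in electronic energy between the separate, relaxed molecules of the two sides at ωB97M-V/def2-TZVP//B3LYP-D3(BJ)/def2-SVP in the gas phase on the endo path, -36.3 kcal/mol, and that on the exo path, -36.4 kcal/mol, are about the same.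

One comparison remains, on the level used for the geometries. The barrier in electronic energy above the separated molecules at B3LYP-D3(BJ)/def2-SVP in the gas phase on the endo path, 7.5 kcal/mol, and that on the exo path, 7.5 kcal/mol, are about the same.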